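`C[CH:3]=[N+:6]=[N-:9].C[C:8]#[C:1]C>>C[C@@H:3]1[N:6]=[N:9][C:1](C)=[C:8]1C`

`c1ccc([CH:3]=[N+:6]=[N-:9])cc1.C[C:8]#[C:1]C>>C[C:8]1=[C:1](C)[N:9]=[N:6][C@@H:3]1c1ccccc1`

One class holds both reactions shown: taken from left to right as drawn, either one is a 1,3-dipolar cycloaddition of a diazo compound to an alkyne.

Common to both reactions is the alkyne on the left-hand side, with a methyl group on each of its triple-bonded carbons, C8 and C1. The second molecule on the left-hand side is, in each case, a diazo compound with the chain C3, N6, N9, in which N6 bears a formal positive charge and N9 a formal negative charge. On the right-hand side of each reaction stands one molecule with no formal charges: a ring of five atoms, running C3, N6, N9, C1, C8 and back to C3. That ring exists through two bonds absent from the left-hand side: C3-C8 forms and N9-C1 forms. None of the bonds between these atoms is gone. The triple bond C8-C1 drops to a double bond, and the double bond C3-N6 drops to a single bond. The one group changed between the members is the group on C3: methyl in the methyl member, phenyl in the phenyl member. On each side the group is bonded directly to C3, an atom whose bonds change. On the left-hand side C3 is the diazo carbon; on the right-hand side it is the ring carbon between N6 and C8, carrying one hydrogen beside the group.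

For both members the reaction energy is taken between the separate, relaxed molecules of the two sides, right-hand side less left-hand side; the four numbers rest on the structures optimised at B3LYP-D3(BJ)/def2-SVP, on which the harmonic frequencies are computed at the same level; a difference of 1.0 kcal/mol or less is too close to call; above that, the lower reaction energy is the more negative or less positive one; neither the level nor the medium changes: each number is a reaction energy at B3LYP-D3(BJ)/def2-SVP in the gas phase; the conditions behind a free energy are an ideal gas at 1 atm for each molecule, and 298.15 K; a product that is one molecule has less free motion than the two reactants had, and only the free energy counts that loss of entropy. The methyl member has a reaction energy of -54.4 kcal/mol in electronic energy, the phenyl member one of -48.0 kcal/mol; the difference comes to 6.4 kcal/mol, and the lower value belongs to the methyl member. For the reaction energy in free energy the calculation returns -36.1 kcal/mol for the methyl member and -31.1 kcal/mol for the phenyl member: the methyl member is lower in reaction energy by 5.0 kcal/mol. On paper, the phenyl member's reaction forwards and the methyl member's backwards add up to an exchange, whose energy is the phenyl member's reaction energy less the methyl member's. From electronic energy to free energy, +18.3 kcal/mol is the shift of the methyl member's reaction energy and +16.9 kcal/mol that of the phenyl member's: the difference goes from +6.4 kcal/mol to +5.0 kcal/mol, a change of 1.4 kcal/mol. For this class the count runs over 329 pairs, which draw on 315 reactions: a pair's difference changes by a median of 0.5 kcal/mol, against 17.5 kcal/mol for a reaction energy alone, both as sizes; in eight pairs out of ten the change is 1.3 kcal/mol or less; of 261 pairs with a lower member in electronic energy, that member is still the lower in free energy in 231, the other one in none, and the call is too close in 30; this pair was itself counted. If the pair is a new one of this class, the difference in electronic energy serves as the estimate in free energy, to within 1.3 kcal/mol eight times out of ten; the ranking is kept in 231 of 261 ranked pairs; the 0.5 kcal/mol of a difference compares with 17.5 kcal/mol for a reaction energy on its own: at least double; the 1.3 kcal/mol reflects how the differences scatter, not how accurate the harmonic treatment is. Carried over unchanged, this pair's difference would be off by 1.4 kcal/mol, outside the 1.3 kcal/mol allowed; and the methyl member keeps the lower reaction energy from electronic energy to free energy.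

How often such an estimate holds was counted on some computed cases of the class; for further cases it may hold less often.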